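`CC[C:4](CC(=O)C(F)(F)F)([CH2:2]C)[S@@:1](C)=[O:8]>>CC/[C:4](CC(=O)C(F)(F)F)=[CH:2]/C.C[S:1][OH:8]`

`CC[C:4](CC(F)(F)F)([CH2:2]C)[S@@:1](C)=[O:8]>>CC/[C:4](CC(F)(F)F)=[CH:2]/C.C[S:1][OH:8]`

Read from left to right, both reactions drawn here are of one class: each is a sulfoxide syn elimination.

What stays the same in both reactions is the reacting core: a sulfoxide whose sulfur, S1, bears a methyl group and the oxygen O8 and is bonded to the carbon C4. C4 carries no hydrogen. Its other three neighbours are C2, the methylene carbon of an ethyl group, and a further methylene carbon that carries the varied group. C2 is the methylene carbon of a second ethyl group on C4, and one of its hydrogens is named H2. In the trifluoroacetyl member and the trifluoromethyl member alike, H2-O8 forms, H2-C2 breaks, C4-S1 breaks, S1-O8 drops to a single bond, and C2-C4 rises to a double bond. The one change lies at the end of the third branch on C4. There the methylene carbon bears a trifluoroacetyl group, a ketone carbonyl joined to a trifluoromethyl carbon, in the trifluoroacetyl member, and a trifluoromethyl group in the trifluoromethyl member. This methylene carbon separates the group from C4, and the group stands not on an atom that gains or loses a bond but on a neighbour of one. Each reaction gives two products. One is an alkene in which C2 bears a methyl group and C4 bears an ethyl group and the methylene carbon with the varied group. The other, the same in both, is methanesulfenic acid, in which S1 bears the methyl group and O8, and O8 bears the former H2.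

The level and the medium stay the same throughout: B3LYP-D3(BJ)/def2-SVP, in the gas phase; the two barriers have the same kind of zero: the reactant at its lowest located minimum; each structure is optimised at B3LYP-D3(BJ)/def2-SVP, and the harmonic frequencies are computed on it at the same level; at 1.0 kcal/mol or less a gap counts as too close to call; a zero-point-corrected energy holds the electronic energy and the zero-point energy of the harmonic vibrations. In electronic energy the calculation gives 22.9 kcal/mol for the trifluoroacetyl member and 21.5 kcal/mol for the trifluoromethyl member; the gap is 1.4 kcal/mol, and the lower barrier is the trifluoromethyl member's. In the zero-point-corrected energy one finds a barrier of 18.6 kcal/mol for the trifluoroacetyl member and of 17.5 kcal/mol for the trifluoromethyl member: the trifluoromethyl member has the lower barrier, by 1.1 kcal/mol. Between electronic energy and the zero-point-corrected energy the two barriers move by -4.3 kcal/mol (the trifluoroacetyl member) and -4.0 kcal/mol (the trifluoromethyl member); the gap between the two, counted as the trifluoromethyl member's barrier less the trifluoroacetyl member's, changes from -1.4 kcal/mol to -1.1 kcal/mol, by 0.3 kcal/mol. Among 71 counted pairs that 85 reactions of the class form, by size, the median move is 4.0 kcal/mol for a barrier and 0.1 kcal/mol for a gap, and eight gaps of ten move by 0.3 kcal/mol or less; where the gap is called in electronic energy, in 41 pairs, the order holds in the zero-point-corrected energy in 37, turns in none and is too close to call in 4; this pair is among those counted. As for a further pair of this class, the estimate of the gap in the zero-point-corrected energy is the gap in electronic energy, to within 0.3 kcal/mol in eight cases of ten; the barriers themselves move at least twice as far: 4.0 kcal/mol in the median against 0.1 kcal/mol; these numbers leave aside how near the harmonic treatment comes to the truth. The gap of this pair moves by 0.3 kcal/mol, which lies within the 0.3 kcal/mol that covers eight cases of ten; and the order stands: the lower barrier is the trifluoromethyl member's in electronic energy and in the zero-point-corrected energy.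

How often such an estimate holds was counted on some computed cases of the class; for further cases it may hold less often.

Outside that comparison, on the same geometries, the more reliable ωB97M-V/def2-TZVP gives electronic barriers of 34.4 kcal/mol for the trifluoroacetyl member and 33.0 kcal/mol for the trifluoromethyl member.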